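Question: for the loss of carbon dioxide from `[H]/N=[CH:9]\[O:3][C:1](=O)[OH:4]`, how high is the barrier at each level of theory applied to it?

Answer. Two bonds have to break and one has to be made. C9-O3, which ties the imine carbon to the carbonate oxygen, breaks. C1-O4, which ties the hydroxyl oxygen to the carbonate carbon, breaks as well. C9-O4 forms, and with it the hydroxyl group passes from C1 to C9. C1-O3, drawn single in the reactant, rises to a double bond, and C1 leaves with O3 and its carbonyl oxygen as `O=C=O`. What remains is `[H]/N=[CH:9]\[OH:4]`, in which C9 carries O4 with its hydrogen still attached. With labels the step is written `[H]/N=[CH:9]\[O:3][C:1](=O)[OH:4]>>O=[C:1]=[O:3].[H]/N=[CH:9]\[OH:4]`.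

In the reactant C9 is bonded to O3, O3 to C1 and C1 to O4. At the saddle point the reacting atoms C9, O3, C1 and O4 form a ring of four atoms.

The saddle point and the minima on both sides of it were optimised at B3LYP-D3(BJ)/def2-SVP, in the gas phase; every other level is a single point on those structures. Three questions are open. How high is the barrier at the level of the geometries? What do the other two levels give for it? What does the dispersion term contribute?

On the convention for the energies: what follows is electronic energy at B3LYP-D3(BJ)/def2-SVP in the gas phase wherever nothing else is named, with each barrier counted from the minimum at the reactant end of the path.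

For the barriers, keeping the structures of the saddle point and of the minima on both sides as B3LYP-D3(BJ)/def2-SVP gave them, the barrier in electronic energy above the minimum at the reactant end of the path in the gas phase is 50.3 kcal/mol at B3LYP-D3(BJ)/def2-SVP, 50.9 kcal/mol at B3LYP/def2-SVP and 54.2 kcal/mol at M06-2X/def2-TZVP.

The reaction energies come next, in the same order of levels. The geometry's own level yields a -9.6 kcal/mol reaction energy in electronic energy between the minima at the two ends of the path at B3LYP-D3(BJ)/def2-SVP in the gas phase. The calculation finds a -10.1 kcal/mol reaction energy in electronic energy between the minima at the two ends of the path at B3LYP/def2-SVP//B3LYP-D3(BJ)/def2-SVP in the gas phase. The third value is a -8.8 kcal/mol reaction energy in electronic energy between the minima at the two ends of the path at M06-2X/def2-TZVP//B3LYP-D3(BJ)/def2-SVP in the gas phase.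

Now the shifts of the barrier against the geometry's own level. As for dispersion, at B3LYP-D3(BJ)/def2-SVP, in electronic energy, the D3(BJ) dispersion term moves the barrier, counted from the minimum at the reactant end of the path, by 0.6 kcal/mol, which counts as about the same. As for the third level, in electronic energy in the gas phase, the change from B3LYP-D3(BJ)/def2-SVP to M06-2X/def2-TZVP//B3LYP-D3(BJ)/def2-SVP raises the barrier, counted from the minimum at the reactant end of the path, by 3.9 kcal/mol.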